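What could the forecaster see? The two drawn structures, the list of bonds that change, the method and the medium. What not? Any number from the calculation. I keep that split in mind.

I read the structures myself. The reactant is `[H]/[N:7]=[C:1](\C)[N:3](O)[CH:8](C)C`. C1 sits between N3 and N7. N3 carries a hydroxyl group and the isopropyl carbon C8. N7 carries one hydrogen and is drawn with a double bond to C1. The product is `C/[C:1]([NH:7][CH:8](C)C)=[N:3]/O`. There C8 is bonded to N7. So C8-N3 breaks and C8-N7 forms. N3-C1 rises to a double bond. C1-N7 drops to a single bond. The reacting atoms C8, N3, C1 and N7 form a ring of four atoms at the transition state.

Now the forecast. The forecaster pictured C8 with partial bonds to both nitrogens at once. It reasoned that both partial bonds should be stretched past a normal single bond. The forecaster thought the arrangement would be like a tight ion pair, with positive charge expected on C8. The forecaster argued that the two methyl groups on C8 would help carry that charge. It reasoned that the hydroxyl group should make N3 easier to leave. The forecaster judged that the bridging geometry and the charge separation would nevertheless cost much energy. The forecaster assumed a nearly symmetric frame, so it expected two partial bonds close in length. The breaking bond was expected to be the shorter of the two. The position of the transition state was guessed to be central.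

Next, geometry. At the saddle point the calculation gives lengths of 2.30 Å for C8-N7 and 2.32 Å for C8-N3 at the transition state.

I want bond orders too, and I fix their meaning beforehand: bond orders are Wiberg bond orders in the IAO basis and charges are IAO charges, at B3LYP-D3(BJ)/def2-SVP on the data set's geometries. The calculation gives C8-N7 with a bond order of 0.34 at the transition state and C8-N3 with a bond order of 0.33. The frame shows N3-C1 with a bond order of 1.43 and C1-N7 with a bond order of 1.49. On how far each has changed: C8-N7 stands at 35% of its change in bond order, and C8-N3 stands at 65% of its change in bond order. On the pair as a whole: the two forming and breaking bonds have made 50% of their change in bond order on average. For the charges the calculation gives a charge of 0.08 e on C8 and a charge of -0.51 e on N7.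

Now I need energies. The convention: unless something else is named, an energy here is an electronic energy at B3LYP-D3/TZVP in the gas phase, and a barrier is counted from the reactant as the data set optimised it on its own. Bond orders and charges are ours, at B3LYP-D3(BJ)/def2-SVP on the geometries of the RGD1 data set; the energies are that set's own, at B3LYP-D3/TZVP; the set assigned the saddle point to this reaction with a trained classifier, and it reports no path followed from it at a DFT level. The calculation gives a 63.4 kcal/mol barrier in electronic energy at B3LYP-D3/TZVP in the gas phase (above the reactant as the data set optimised it on its own). Between the two sides it gives a reaction energy in electronic energy at B3LYP-D3/TZVP in the gas phase (between the molecules of the two sides, each as the data set optimised it on its own) that comes to -5.8 kcal/mol. For the way back it gives a reverse barrier of 69.2 kcal/mol in electronic energy at B3LYP-D3/TZVP in the gas phase (above the product as the data set optimised it on its own).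

I go through the verdicts one at a time. On the forming bond: the blind forecast of 2.15 Å for C8-N7 at the transition state came out 0.15 Å too short, which counts as a hit. On the breaking bond: the forecast of 2.05 Å for C8-N3 came out 0.27 Å too short. On the position: the blind forecast that the transition state would be central holds: this is a central transition state. On the height: the blind forecast of 53.0 kcal/mol for the barrier in electronic energy at B3LYP-D3/TZVP in the gas phase (above the reactant as the data set optimised it on its own) came out 10.4 kcal/mol too low.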